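`C[C@:5]1([CH:9]=O)[CH:4]=[CH:1][CH:3]=[C:6]1Oc1ccccc1`

Five carbon atoms make up the ring of the reactant, C1, C3, C4, C5 and C6, and C5 is its one saturated member. C5 bears a methyl group and the formyl group whose carbon is C9, so C5 has four carbon neighbours. Next to C5 stand C4, which bears one hydrogen and is double-bonded to C1, and C6, which bears the phenoxy group and is double-bonded to C3. C1 and C3 each bear one hydrogen and are joined to each other by a single bond. The reaction as drawn is `C[C@:5]1([CH:9]=O)[CH:4]=[CH:1][CH:3]=[C:6]1Oc1ccccc1>>C[C:5]1=[C:6](Oc2ccccc2)[CH:3]=[CH:1][C@@H:4]1[CH:9]=O`. The step drawn here, read from left to right, is a [1,5]-sigmatropic shift of an acyl group around a cyclopentadiene ring. Comparing the two sides, C9 is bonded to C5 on the left and to C4 on the right, so C9-C4 forms and C9-C5 breaks. On the right, C4 bears the formyl group and its hydrogen and is the saturated ring member, while the methyl group stays on C5 and the phenoxy group stays on C6. The ring bonds change as well: C5-C6 rises to a double bond, C1-C3 rises to a double bond, C4-C1 drops to a single bond and C3-C6 drops to a single bond. The drawing leaves open how the two bonds at C9 change along the path and how high the path climbs.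

What follows is electronic energy at B3LYP-D3(BJ)/def2-SVP in the gas phase wherever nothing else is named, with each barrier counted from the minimum at the reactant end of the path. Throughout, the bond orders are of Wiberg's kind, in the IAO basis and the charges are IAO charges. Along the path the atom to follow is C9, with its distances to C4 and C5. In the calculation, 1% into the stretch of the path in which the bonds change, the electronic energy at B3LYP-D3(BJ)/def2-SVP in the gas phase stands at 3.1 kcal/mol above the minimum at the reactant end of the path; C9-C4 is 2.24 Å long (bond order 0.10), C9-C5 is 1.57 Å long (0.87). Do C9-C4 and C9-C5 change together or one after the other? Along the path C9-C4 and C9-C5 change together. At what point of the path does each of the two bonds reach the middle of its change? C9-C4 reaches half of its change at 42% of the stretch of the path in which the bonds change, and C9-C5 reaches half of its change at 42% of that stretch. Along the path the bonds change in one stage. Where does the transition state lie? The transition state lies at 42% of the stretch of the path in which the bonds change. How far have the bond changes come there? Judged by how far the bond changes have come, the transition state is central, and C9-C4 and C9-C5 are about equally far along at the transition state. The computed climb to the transition state amounts to a barrier of 14.7 kcal/mol in electronic energy above the minimum at the reactant end of the path at B3LYP-D3(BJ)/def2-SVP in the gas phase. Beside it stands a barrier of 16.3 kcal/mol in electronic energy above the minimum at the reactant end of the path at ωB97M-V/def2-TZVP//B3LYP-D3(BJ)/def2-SVP in the gas phase. At this point the bonds to look at are C9-C4 and C9-C5. On the computed path, 42% into the stretch of the path in which the bonds change, the electronic energy at B3LYP-D3(BJ)/def2-SVP in the gas phase stands at 14.7 kcal/mol above the minimum at the reactant end of the path; C9-C4 is 1.82 Å long (bond order 0.48), C9-C5 is 1.82 Å long (0.48). The point at 42% of that stretch is not the path's end: its energy stands 16.1 kcal/mol above the minimum at the product end of the path. The computed step has a -1.4 kcal/mol reaction energy in electronic energy between the minima at the two ends of the path at B3LYP-D3(BJ)/def2-SVP in the gas phase.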